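I start with the drawing: `O(C)c1ccc(cc1)NC(=O)[C@]12C([C:5](=[CH2:7])[C@@H](C2)C(=O)C=C1)=O.[C:6](F)(F)F>>F[C:6](F)(F)[CH2:7][C:5]1C([C@]2(C(Nc3ccc(OC)cc3)=O)C[C@H]1C(=O)C=C2)=O`. C7 is a methylene carbon, double-bonded to C5 and carrying two hydrogens. C5 sits in the ring system. Its neighbours are C7, a ring carbon bearing one hydrogen, and a ketone carbonyl carbon. The amide group with its methoxyphenyl ring hangs on the quaternary ring carbon beyond that carbonyl. C6 is the radical carbon, and it carries three fluorines.

What happens here is an addition of a carbon radical at the unsubstituted end of an alkene that bears a carbonyl group.

Now the bonds. C7-C6 forms. C7-C5 becomes a single bond. No bond breaks in the drawing. In the product C5 has three neighbours and carries the unpaired electron, right beside the ketone carbonyl.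

I have two questions for the transition state. How far apart are C7 and C6 there? How much has C7-C5 stretched? I fix my reference on the reactant side, which has C7-C5 of length 1.32 Å at the path's start. At the saddle point I find C7-C6 at 2.50 Å at the saddle and C7-C5 measuring 1.34 Å at the saddle. The product has C7-C6 at 1.52 Å at the end of the path and C7-C5 measuring 1.48 Å at the end of the path.

What is the barrier, and where does the step finish? For the energies, counting starts at the complex of the two partners, with gas-phase electronic energy. The origin of energies and structures is a neural network potential named OrbMol v2. The computation gives a 1.7 kcal/mol barrier. For the balance of the step I note a -43.7 kcal/mol reaction energy, from one end of the path to the other. The start is one located arrangement of the partners, in one conformer, which need not be the lowest. The potential aims to copy ωB97M-V/def2-TZVPD.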